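A: Start with the drawing: `N#CC[N+:9]([CH-:4][CH:6]=[CH2:7])=[CH2:5]>>N#CC[N:9]1[CH:4]=[CH:6][CH2:7][CH2:5]1`.

B: What sits on the reacting atoms?

A: N9 carries a cyanomethyl group, is double-bonded to the methylene end C5, and is joined to C4. C4 bears the vinyl unit C6-C7. N9 has the formal positive charge and C4 the formal negative charge.

B: And what has to change?

A: C5-C7 forms. C4-C6 rises to a double bond. N9-C5 drops to a single bond, and C6-C7 drops to a single bond. The product is drawn with a five-membered ring and without formal charges.

A: As drawn, from left to right, this step is a 1,5-electrocyclisation of a C-vinyl azomethine ylide.

B: How high is the barrier? Does the height depend on the kind of energy quoted? And from which point is it counted?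

A: Unless something else is named, an energy here is an electronic energy at ωB97M-V/def2-TZVP on geometries from B3LYP-D3(BJ)/def2-SVP in the gas phase, and a barrier is counted from the reactant at its lowest located minimum. The calculation finds an 8.8 kcal/mol barrier in electronic energy above the reactant at its lowest located minimum at ωB97M-V/def2-TZVP//B3LYP-D3(BJ)/def2-SVP in the gas phase.

B: And with zero-point energy?

A: That term gives an 8.6 kcal/mol barrier in electronic energy with zero-point energy above the reactant at its lowest located minimum at ωB97M-V/def2-TZVP//B3LYP-D3(BJ)/def2-SVP in the gas phase.

B: Enthalpy?

A: Here the saddle point stands at an 8.0 kcal/mol barrier in enthalpy above the reactant at its lowest located minimum at ωB97M-V/def2-TZVP//B3LYP-D3(BJ)/def2-SVP in the gas phase. Going from electronic energy to enthalpy at B3LYP-D3(BJ)/def2-SVP in the gas phase moves the barrier, counted from the reactant at its lowest located minimum, by 0.8 kcal/mol, which counts as about the same.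

B: And the next kind along?

A: Next comes a 9.4 kcal/mol barrier in free energy (harmonic, 1 atm) above the reactant at its lowest located minimum at ωB97M-V/def2-TZVP//B3LYP-D3(BJ)/def2-SVP in the gas phase.

B: What about the treatment of the low modes?

A: The alternative treatment yields a 9.2 kcal/mol barrier in free energy (low modes after Grimme, 1 atm) above the reactant at its lowest located minimum at ωB97M-V/def2-TZVP//B3LYP-D3(BJ)/def2-SVP in the gas phase.

B: And what does the standard state do?

A: The standard state of a free energy is the reference concentration or pressure to which each species is referred. Changing that reference gives a 9.4 kcal/mol barrier in free energy (harmonic, 1 M) above the reactant at its lowest located minimum at ωB97M-V/def2-TZVP//B3LYP-D3(BJ)/def2-SVP in the gas phase. Alongside it stands a 9.2 kcal/mol barrier in free energy (low modes after Grimme, 1 M) above the reactant at its lowest located minimum at ωB97M-V/def2-TZVP//B3LYP-D3(BJ)/def2-SVP in the gas phase.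

B: Where else can the count start?

A: At the minimum at the reactant end of the path, a starting point of its own. From there, the calculation reports an 8.8 kcal/mol barrier in electronic energy above the minimum at the reactant end of the path at ωB97M-V/def2-TZVP//B3LYP-D3(BJ)/def2-SVP in the gas phase.

B: Where does the step lead?

A: The ring closure has a reaction energy of -41.1 kcal/mol in electronic energy between the minima at the two ends of the path at B3LYP-D3(BJ)/def2-SVP in the gas phase. It also has a reaction energy of -49.0 kcal/mol in electronic energy between the minima at the two ends of the path at ωB97M-V/def2-TZVP//B3LYP-D3(BJ)/def2-SVP in the gas phase.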